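How close can a person come to this transition state from the structures alone, with no computer at hand?

Let us take that slowly, beginning with what the forecaster could see: the structures, the bonds that change, the level and the medium. It could see no number of the calculation. The reaction in front of it was `O=[S:1](C1CC1)C1CC1.C[C:7](=[O:4])[O:9][OH:5]>>O=[S:1](C1CC1)(C1CC1)=[O:5].C[C:7]([OH:4])=[O:9]`. The step drawn here, read from left to right, is an oxidation of a sulfoxide to a sulfone by a peracid. Partner A is `O=[S:1](C1CC1)C1CC1`, which bears S1, and partner B is `C[C:7](=[O:4])[O:9][OH:5]`, which bears O4, O5, H5, C7 and O9.

Read the drawing with me. S1 carries two cyclopropyl rings and one oxygen. In the other molecule O5 is joined to H5 and to O9, and O9 is joined to C7, which also bears O4 and a methyl group. Two bonds form, S1-O5 and H5-O4, and two break, O5-H5 and O5-O9. In the drawing C7-O4 drops to a single bond and O9-C7 rises to a double bond.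

Now the reasoning. The forecaster pictured the sulfur lone pair attacking O5 along the axis of the oxygen-oxygen bond. It reasoned that the oxygen already on S1 would withdraw electron density and leave that lone pair less nucleophilic. The forecaster thought the two cyclopropyl groups would change little of this. The forecaster judged the barrier from that weakened lone pair.

For the geometry, the forecaster assumed that the attack on O5 would run ahead of the proton transfer. S1-O5 should stay short of its final length at the saddle point, and H5 should remain largely on O5 with only a loose contact to O4. The forecaster guessed a length for each of these two forming bonds. The forecaster concluded that a substantially formed sulfur-oxygen contact and an unmoved proton would put the transition state in a central position.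

Now to what the calculation gives, beginning with the energies. What follows is electronic energy at ωB97M-V/def2-TZVP on geometries from B3LYP-D3(BJ)/def2-SVP in the gas phase wherever nothing else is named, with each barrier counted from the separated molecules. For the whole step, the calculation arrives at a reaction energy in electronic energy between the separate, relaxed molecules of the two sides at ωB97M-V/def2-TZVP//B3LYP-D3(BJ)/def2-SVP in the gas phase that comes to -72.0 kcal/mol. The climb has two sides, a price for bending each partner into shape and a return from their contact. The 7.7 kcal/mol of electronic energy to distort partner A, the 20.0 kcal/mol of electronic energy to distort partner B and the electronic interaction energy of -20.9 kcal/mol between them add up to the barrier of 6.8 kcal/mol in electronic energy above the separated molecules at B3LYP-D3(BJ)/def2-SVP in the gas phase. The step has to pass a barrier in electronic energy above the separated molecules at ωB97M-V/def2-TZVP//B3LYP-D3(BJ)/def2-SVP in the gas phase that comes to 17.5 kcal/mol. The blind forecast of 19.0 kcal/mol for the barrier in electronic energy above the separated molecules at ωB97M-V/def2-TZVP//B3LYP-D3(BJ)/def2-SVP in the gas phase was 1.5 kcal/mol too high, which counts as a hit.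

Turn now to the saddle point itself, one forming bond at a time. The optimised structure has an S1-O5 distance of 2.20 Å at the transition state. The forecast of 2.00 Å for S1-O5 was 0.20 Å too short. At the hydrogen, the calculation places an H5-O4 distance of 1.70 Å. The forecast of 1.65 Å for H5-O4 was 0.05 Å too short, which counts as a hit.

The two bonds that must break come next. For the bond to hydrogen, the path has an O5-H5 distance of 0.99 Å at the reactant end of the path and an O5-H5 distance of 1.00 Å at the transition state. For the oxygen-oxygen bond, it has an O5-O9 distance of 1.43 Å at the reactant end of the path and an O5-O9 distance of 1.76 Å at the transition state.

Before the bonds are graded, the terms need fixing: charges are IAO charges and bond orders are Wiberg bond orders in the IAO basis, at B3LYP-D3(BJ)/def2-SVP. Which partner feeds the other? The gap from the HOMO of partner A to the LUMO of partner B at B3LYP-D3(BJ)/def2-SVP, 5.6 eV, is smaller than the gap from the HOMO of partner B to the LUMO of partner A at B3LYP-D3(BJ)/def2-SVP, 8.6 eV. Partner A has given up 0.37 e of charge at the transition state, and partner B has taken up 0.37 e of charge at the transition state.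

Now for how far each bond has come. O5-O9 stands at 43% of its change in bond order at the transition state, and S1-O5 stands at 26% of its change in bond order. H5-O4 stands at 10% of its change in bond order, and O5-H5 stands at 3% of its change in bond order. On average the four forming and breaking bonds stand at 20% of their change in bond order. The blind forecast that the transition state would be central does not hold: this is an early transition state.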